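`O=[c:7]1[o:4][c:3](-c2ccc(-c3cc(F)cc(F)c3)o2)[n:1][s:9]1`

I start with the five-membered ring. C3 sits between O4 and N1, and it carries a furan ring, which in turn carries a difluorophenyl group. C7 sits between O4 and S9, and it carries the carbonyl oxygen. N1 and S9 are bonded to each other and carry no substituent.

The step as drawn is `O=[c:7]1[o:4][c:3](-c2ccc(-c3cc(F)cc(F)c3)o2)[n:1][s:9]1>>O=[C:7]=[O:4].Fc1cc(F)cc(-c2ccc([C:3]#[N+:1][S-:9])o2)c1`. Two bonds break: C3-O4 and S9-C7. C7 leaves with O4 and the carbonyl oxygen, and C7-O4 gains double-bond character. C3, N1 and S9 stay on the furan as a chain, with a formal positive charge on N1 and a formal negative charge on S9. C3-N1 is drawn double in the ring and triple in the product.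

The step drawn here, read from left to right, is a loss of carbon dioxide from a 1,3,4-oxathiazol-2-one to a nitrile sulfide.

I have three questions now. How high is the saddle point? What is the energy of the whole step? How far do these two numbers differ from level to level?

I fix the structures first. The saddle point and the minima on both sides were optimised at B3LYP-D3(BJ)/def2-SVP in the gas phase. Every other level is a single point on those structures.

Barriers are counted from the reactant at its lowest located minimum; unless something else is named they are given in electronic energy, in the gas phase, at B3LYP-D3(BJ)/def2-SVP.

I begin at the geometry's own level. The calculation gives a barrier of 35.4 kcal/mol in electronic energy above the reactant at its lowest located minimum at B3LYP-D3(BJ)/def2-SVP in the gas phase. The whole step comes to a reaction energy of 13.3 kcal/mol in electronic energy between the separate, relaxed molecules of the two sides at B3LYP-D3(BJ)/def2-SVP in the gas phase.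

Next I keep the functional and change only the basis set. This single point yields a barrier of 36.0 kcal/mol in electronic energy above the reactant at its lowest located minimum at B3LYP-D3(BJ)/6-31G(d)//B3LYP-D3(BJ)/def2-SVP in the gas phase. For the whole step I get a reaction energy of 14.4 kcal/mol in electronic energy between the separate, relaxed molecules of the two sides at B3LYP-D3(BJ)/6-31G(d)//B3LYP-D3(BJ)/def2-SVP in the gas phase. I write down the shift: set against B3LYP-D3(BJ)/def2-SVP, B3LYP-D3(BJ)/6-31G(d)//B3LYP-D3(BJ)/def2-SVP moves the barrier, counted from the reactant at its lowest located minimum, by 0.7 kcal/mol, which counts as about the same, both in electronic energy in the gas phase.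

Now I change the functional and go back to the first basis set. Here I get a barrier of 42.6 kcal/mol in electronic energy above the reactant at its lowest located minimum at ωB97X-D/def2-SVP//B3LYP-D3(BJ)/def2-SVP in the gas phase. The whole step stands at a reaction energy of 18.2 kcal/mol in electronic energy between the separate, relaxed molecules of the two sides at ωB97X-D/def2-SVP//B3LYP-D3(BJ)/def2-SVP in the gas phase. Again I take the shift: set against B3LYP-D3(BJ)/def2-SVP, ωB97X-D/def2-SVP//B3LYP-D3(BJ)/def2-SVP raises the barrier, counted from the reactant at its lowest located minimum, by 7.2 kcal/mol, both in electronic energy in the gas phase.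

One level remains, with this same functional and a new basis set. Its single point yields a barrier of 43.4 kcal/mol in electronic energy above the reactant at its lowest located minimum at ωB97X-D/def2-TZVP//B3LYP-D3(BJ)/def2-SVP in the gas phase. The whole step comes out at a reaction energy of 17.2 kcal/mol in electronic energy between the separate, relaxed molecules of the two sides at ωB97X-D/def2-TZVP//B3LYP-D3(BJ)/def2-SVP in the gas phase. The shift closes my list: set against B3LYP-D3(BJ)/def2-SVP, ωB97X-D/def2-TZVP//B3LYP-D3(BJ)/def2-SVP raises the barrier, counted from the reactant at its lowest located minimum, by 8.0 kcal/mol, both in electronic energy in the gas phase.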